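Which bonds are new and which are gone when the two molecules of this step become one?

The nitrile imine `[CH:9]#[N+:6][NH-:1]` has a hydrogen on each of its end atoms, C9 and N1, a positive formal charge on the central N6 and a negative one on N1. The alkyne `COC[C:3]#[CH:7]` has a hydrogen on C7 and a methoxymethyl group on C3. The single product is the pyrazole `COC[c:3]1[nH:1][n:6][cH:9][cH:7]1`. The step drawn here, read from left to right, is a 1,3-dipolar cycloaddition of a nitrile imine to an alkyne.

Two bonds form. C9-C7 joins the two carbon ends that carry a hydrogen, and N1-C3 joins the nitrogen end to the alkyne carbon that carries the methoxymethyl group. These two new bonds close a ring of five atoms: C3, N1, N6, C9 and C7. No drawn bond is gone outright. C9-N6 and C7-C3, each triple on the reactant side, are ring bonds on the product side, each drawn double when the ring is written with alternating bonds. The formal charges on N6 and N1 are gone on the product side.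

The geometries, the harmonic frequencies and the energies all come from one level, B3LYP-D3(BJ)/def2-SVP in the gas phase; both reaction energies are differences between the separate, relaxed molecules of the two sides, product side less reactant side; in this class two molecules become one. This step has an electronic reaction energy of -112.8 kcal/mol; with zero-point energy it stands at -105.5 kcal/mol: a correction of +7.3 kcal/mol. The correction is a change in zero-point energy, the energy that every vibration keeps even at absolute zero: one molecule made from two has more vibrations than the two had together. Taking every class together, over 22,029 computed steps in which two molecules become one, none larger than 28 non-hydrogen atoms, the corrections centre on a median of +4.5 kcal/mol, with four in five between +3.4 kcal/mol and +5.6 kcal/mol; for a similar step of a class not counted here: add 4.5 kcal/mol to its electronic reaction energy; margin 1.1 kcal/mol. That margin comes from the classes counted, most of them cycloadditions, and holds less often outside them. Narrowed to this class (384 counted steps) the median correction is +5.8 kcal/mol and four in five fall between +5.3 kcal/mol and +7.0 kcal/mol; this step lies over that range. For a further step of the class: add 5.8 kcal/mol to its electronic reaction energy to obtain the one with zero-point energy; margin 1.2 kcal/mol, as far as that range reaches from the median; the two margins come from how far the corrections scatter; the error of the level itself is in neither. On this step, by the count of molecules alone, -112.8 kcal/mol plus 4.5 kcal/mol gives -108.3 kcal/mol, 2.8 kcal/mol from the computed -105.5 kcal/mol: outside the count's margin of 1.1 kcal/mol. The class's rule, worked likewise: -112.8 kcal/mol plus 5.8 kcal/mol gives -107.0 kcal/mol, 1.5 kcal/mol from the computed -105.5 kcal/mol, outside the class's margin of 1.2 kcal/mol; on this step the class's rule is the closer of the two.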